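Which bonds form and break in the two reactions that come next, and what does the calculation give for each of them? The two reactions are `C/[CH:5]=[CH:12]\[C:3](N)(N)[CH:11]=O>>C[C@@H:5]([CH:11]=O)[CH:12]=[C:3](N)N` and `C[C:13](/[N:9]=[CH:8]/C)=[CH2:7]>>C[C:13](=[N+:9]=[C-:8]C)[CH3:7]`.

The first reaction has one bond that forms and one bond that breaks, and both join carbon to carbon. C11-C5 forms and C3-C11 breaks. The second reaction also has one bond that forms and one bond that breaks, and both of these are bonds to hydrogen. C7-H8 forms and C8-H8 breaks. Each reaction has two other bonds that change their order, and the drawings show those changes.

Take the first reactant atom by atom. A methyl group sits on C5, and C5 carries one hydrogen and a double bond to C12. C12 carries one hydrogen as well and is joined by a single bond to C3, with the methyl group and C3 drawn on the same side of that double bond. C3 has four neighbours and no hydrogen: C12, C11 and the nitrogens of two amino groups. C11 is a formyl carbon, with one hydrogen and a double bond to oxygen. The molecule is thus an aldehyde whose formyl group stands on a carbon that also bears both amino groups, with an alkene one bond along.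

In the reaction the formyl group moves along the chain. C3-C11 breaks, which takes the formyl group off C3. C11-C5 forms, which puts it on C5, two bonds along from C3. C12-C5 drops to a single bond and C3-C12 rises to a double bond, and the alkene has moved by one position. In the calculation the reacting atoms C3, C12, C5 and C11 form a ring of four atoms at the transition state.

The product holds things the reactant lacks. C3 now has three neighbours, C12 and the two amino nitrogens, and a double bond to C12. C5 has four different neighbours, the methyl group, a hydrogen, C11 and C12, and is drawn as a stereocentre with one configuration. The reactant has no such centre. The formyl group itself stays whole, its carbon-oxygen double bond drawn on both sides.

The second reactant is a chain of four heavy atoms, C7, C13, N9 and C8, with one methyl group on C13 and one on C8. C7 is a terminal methylene carbon with two hydrogens and a double bond to C13. C13 is joined by a single bond to N9, and N9 by a double bond to C8. C8 carries H8. Two double bonds thus stand in one chain, one between carbons and one between carbon and nitrogen, and no atom has a formal charge.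

In the reaction H8 moves from C8 to C7, from one end of the chain to the other. C8-H8 breaks and C7-H8 forms. C13-C7 drops to a single bond and C13-N9 rises to a double bond. C7 ends as a methyl group, so C13 carries two methyl groups in the product. N9 now has double bonds on both sides, to C13 and to C8, and bears a formal plus charge. C8 has given up H8, keeps its methyl group and bears a formal minus charge. Those two formal charges are what the product has that the reactant lacks, beside the new methyl group at C7.

Read side by side, the drawings have some things in common. Each reaction moves one group from one atom of a chain to another atom of that chain, and in each a double bond gives way to a double bond at the neighbouring pair of atoms. Each molecule also carries a methyl group that takes no part in the change. The drawings differ in much else. The first reactant bears an oxygen and two nitrogens, the second reactant a single nitrogen. What moves in the first reaction is a carbon with its hydrogen and oxygen; what moves in the second reaction is one hydrogen atom. The first product carries no formal charge, the second product two. Counting off the drawings gives ten bonds to hydrogen in the first reactant and nine in the second reactant.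

Set side by side, in the second reaction a hydrogen is among the atoms whose bonds form or break, in the first reaction none is; both start from one molecule and end as one; the two are paired because their electronic barriers lie within 5.0 kcal/mol, their heavy atoms within three, they share no molecule and are not of one class.

Each barrier is counted from the minimum at the reactant end of the path; all stand at ωB97M-V/def2-TZVP on geometries from B3LYP-D3(BJ)/def2-SVP in the gas phase. Temperature 298.15 K; zero-point and thermal terms from a frequency calculation at B3LYP-D3(BJ)/def2-SVP.

The barrier of the first reaction, kind by kind, in kcal/mol: 54.0 (electronic energy), 51.7 (with zero-point energy), 51.8 (enthalpy), 51.9 (free energy, harmonic, 1 atm), 51.6 (free energy, low modes after Grimme, 1 M).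

For the second reaction, in kcal/mol: 57.2 in electronic energy, 53.6 with zero-point energy, 53.5 as an enthalpy, 53.6 as a free energy (harmonic, 1 atm), 53.7 as a free energy (low modes after Grimme, 1 M).

A move of the standard state from 1 atm to 1 M changes neither free-energy barrier: one species goes in and one saddle point comes out in each reaction. The low modes' treatment after Grimme moves the first reaction's barrier by about -0.2 and the second's by about +0.1 kcal/mol in the last step, apart from the standard state.

In electronic energy the second reaction's barrier is the higher by 3.2 kcal/mol, in free energy (low modes after Grimme, 1 M) by 2.1 kcal/mol: the gap has shrunk by 1.1 kcal/mol. Zero-point energy gives +1.3, the step to enthalpy +0.2, the step to free energy 0.0 and the last step -0.4 kcal/mol to the first reaction's barrier less the second's: in sum +1.1 kcal/mol, from -3.2 kcal/mol in electronic energy to -2.1 kcal/mol in free energy (low modes after Grimme, 1 M); a plus raises the first reaction's barrier against the second's. No other step moves the gap as far as zero-point energy does; among pairs of this kind (a hydrogen at the changing bonds in one reaction alone; both from one molecule to one) drawn as this one is, computed alike, in which one step leads at all, it is that step in 74 of every 100. Zero-point energy shifts the second reaction's barrier by -3.6 and the first reaction's by -2.3 kcal/mol; 1.3 kcal/mol lies between the two steps, and the lower one is the second reaction's.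

The bond C8-H8 sits on the carbon that carries one methyl group and is double-bonded to N9, at the opposite end of the chain from C7. The first reaction has ten modes above 2,500 cm-1 in the reactant and ten at the saddle point; the second has nine and eight; in both the first count equals the number of bonds to hydrogen atoms; the second reaction has one such mode fewer at its saddle point and one bond to hydrogen that breaks, C8-H8; the first reaction has none fewer and none that breaks.

In both drawings the methyl groups carry bonds to hydrogen, with everything else in each molecule beside them, and in the calculation of the two zero-point steps the modes above 2,500 cm-1 give +0.3 in the first reaction and -4.7 kcal/mol in the second, 5.0 kcal/mol apart, the lower in the second reaction; all other modes together give -2.6 in the first and +1.1 kcal/mol in the second.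

For the present pair, whose second reaction moves H8 from C8 to C7, the zero-point step is the lower where a hydrogen is among the atoms whose bonds form or break, as in 79 of 100 pairs of this kind; here every pair of the kind is counted, whichever step leads, and only the two zero-point steps are compared. Stretches of bonds to hydrogen make up the modes above 2,500 cm-1; the second reaction's saddle point has one such stretch fewer than the reactant, that of the bond to hydrogen that breaks, and that stretch's zero-point energy comes off the barrier; all other modes together take back 3.7 kcal/mol of the 5.0 kcal/mol that the modes above 2,500 cm-1 put between the two zero-point steps.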